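What can be trusted before any number arrives? Only the drawing. Start with the first molecule, `Cl[C:2]#[N+:7][N-:5]c1ccccc1`. Its chain runs from C2 through N7 to N5. A chlorine atom sits on C2, a phenyl ring sits on N5, and N7 between them bears no substituent. As drawn, N7 carries a positive formal charge and N5 a negative one. The second molecule is `COC[C:6]#[CH:4]`. Its triple bond joins C6 to C4. C6 carries the methoxymethyl group, and C4 carries only a hydrogen. The two ends of the chain differ and the two ends of the triple bond differ, so two ways of joining them exist.

What has to be settled next is which atoms meet. In one path, `Cl[C:2]#[N+:7][N-:5]c1ccccc1.COC[C:6]#[CH:4]>>COC[c:6]1[n:5](-c2ccccc2)[n:7][c:2](Cl)[cH:4]1`, C2-C4 forms and N5-C6 forms. This is the substituted carbon at nitrogen path. The methoxymethyl group then stands on the ring carbon next to the phenyl-bearing nitrogen, as in `COCc1cc(Cl)nn1-c1ccccc1`. In the other path, `Cl[C:2]#[N+:7][N-:5]c1ccccc1.COC[C:6]#[CH:4]>>COC[c:6]1[c:2](Cl)[n:7][n:5](-c2ccccc2)[cH:4]1`, C2-C6 forms and N5-C4 forms. This is the substituted carbon at carbon path. There the methoxymethyl group stands on the ring carbon next to the chlorine-bearing C2, as in `COC[c:6]1[cH:4][n:5](-c2ccccc2)[n:7][c:2]1Cl`. Each product is a ring of five atoms holding N5 and N7 side by side.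

What could be said from these structures alone? The forecaster reasoned that the nucleophilic character of the chain would concentrate on its carbon end C2. It reasoned that the phenyl ring on N5 would make that end the less nucleophilic one. The methoxymethyl group should perturb the alkyne only weakly, yet it should leave C4 the carbon most receptive to attack from C2. It expected that C6 would accept bonding from N5. The forecaster expected that the path with the substituted carbon at nitrogen would have the lower barrier.

Now the barriers. What follows is electronic energy at ωB97M-V/def2-TZVP on geometries from B3LYP-D3(BJ)/def2-SVP in the gas phase, with each barrier counted from the separated molecules, wherever nothing else is named. The blind forecast that the substituted carbon at nitrogen path would have the lower barrier does not hold: the barrier in electronic energy above the separated molecules at ωB97M-V/def2-TZVP//B3LYP-D3(BJ)/def2-SVP in the gas phase on the substituted carbon at carbon path, 4.2 kcal/mol, and that on the substituted carbon at nitrogen path, 3.3 kcal/mol, are about the same.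

What do the molecules look like at those two saddle points? The terms need fixing before any structure is read. By bond order is meant the Wiberg bond order in the IAO basis, by charge the IAO charge, at B3LYP-D3(BJ)/def2-SVP. The distances across the forming bonds come next. One optimised structure has C2-C4 at 2.34 Å and N5-C6 at 2.62 Å at the transition state of the substituted carbon at nitrogen path. The other has C2-C6 at 2.38 Å and N5-C4 at 2.49 Å at the transition state of the substituted carbon at carbon path. Where on the path do these saddle points stand? The transition state is early in both paths. And do the two new bonds keep pace in the substituted carbon at carbon path? At the transition state of the substituted carbon at carbon path, C2-C6 and N5-C4 are about equally far along.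

How wide is the gap between the two barriers, then? The barrier in electronic energy above the separated molecules at ωB97M-V/def2-TZVP//B3LYP-D3(BJ)/def2-SVP in the gas phase of the substituted carbon at nitrogen path and that of the substituted carbon at carbon path lie 0.9 kcal/mol apart, which counts as about the same. The substituted carbon at nitrogen path and the substituted carbon at carbon path lie too close to name a winner.

Is there any difference at the atoms themselves? Start at C2, the carbon that bonds to the alkyne in each path. The charge on C2 at the transition state of the substituted carbon at carbon path, -0.07 e, and that at the transition state of the substituted carbon at nitrogen path, -0.05 e, are about the same. The alkyne carbons are next. One saddle point shows C4 with a charge of -0.23 e at the transition state of the substituted carbon at nitrogen path and C6 with a charge of -0.04 e. The other shows C4 with a charge of -0.21 e at the transition state of the substituted carbon at carbon path and C6 with a charge of -0.06 e. The nitrogen end remains, with N5 with a charge of -0.18 e at the transition state of the substituted carbon at nitrogen path beside N5 with a charge of -0.16 e at the transition state of the substituted carbon at carbon path.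

What of the finished rings on the far side of the barriers? The reaction energy in electronic energy between the separate, relaxed molecules of the two sides at ωB97M-V/def2-TZVP//B3LYP-D3(BJ)/def2-SVP in the gas phase on the substituted carbon at carbon path, -117.7 kcal/mol, and that on the substituted carbon at nitrogen path, -118.7 kcal/mol, are about the same. One last question remains: what do the two barriers look like at the level that supplied the geometries? The barrier in electronic energy above the separated molecules at B3LYP-D3(BJ)/def2-SVP in the gas phase on the substituted carbon at carbon path, 0.3 kcal/mol, and that on the substituted carbon at nitrogen path, -0.6 kcal/mol, are about the same.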